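Bonds to make and break in `C[Si](C)(C)/[C:2]([CH3:8])=[CH:5]/[CH:7]=[O:9]>>C[Si](C)(C)[C:2](=[CH2:8])/[CH:5]=[CH:7]\[OH:9]`: H8-O9 forms and H8-C8 breaks. That is the whole list of sigma changes as drawn, one hydrogen leaving a carbon and landing on an oxygen. The chain between the two ends runs C8, C2, C5, C7, O9, and the drawing rewrites every link in it. C8-C2 rises to a double bond, and C5-C7 rises to a double bond. C2-C5 drops to a single bond, and C7-O9 drops to a single bond. The trimethylsilyl group stays on C2, and the drawing changes none of its bonds. The reactant carbonyl ends up as a hydroxyl oxygen on a carbon-carbon double bond.

The step drawn here, read from left to right, is a [1,5] sigmatropic shift of hydrogen from a methyl group, cis to the carbonyl group, to the oxygen of an enone or enal, giving a dienol.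

Geometry note for later: the saddle point and the minima on both sides were optimised at B3LYP-D3(BJ)/def2-SVP. The levels ωB97M-V/def2-TZVP and ωB97X-D/def2-TZVP are single points on those structures. Open questions: how high is the barrier for moving H8 across to O9? Where does the product end lie? What does each of the other levels give on these structures?

What follows is electronic energy at B3LYP-D3(BJ)/def2-SVP in the gas phase, with each barrier counted from the reactant at its lowest located minimum, wherever nothing else is named.

Starting with the level of the geometry, the step comes with a 27.8 kcal/mol barrier above the reactant at its lowest located minimum, in electronic energy at B3LYP-D3(BJ)/def2-SVP in the gas phase. The product side comes with a 9.5 kcal/mol reaction energy between the reactant and the product, each at its lowest located minimum, in electronic energy at B3LYP-D3(BJ)/def2-SVP in the gas phase.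

Now the single points, taking the two named levels in turn. For the saddle point, the calculation has a 30.6 kcal/mol barrier above the reactant at its lowest located minimum, in electronic energy at ωB97M-V/def2-TZVP//B3LYP-D3(BJ)/def2-SVP in the gas phase. The product side of this pair comes with an 8.0 kcal/mol reaction energy between the reactant and the product, each at its lowest located minimum, in electronic energy at ωB97M-V/def2-TZVP//B3LYP-D3(BJ)/def2-SVP in the gas phase. From B3LYP-D3(BJ)/def2-SVP to ωB97M-V/def2-TZVP//B3LYP-D3(BJ)/def2-SVP the barrier, counted from the reactant at its lowest located minimum, rises by 2.8 kcal/mol; both barriers are in electronic energy in the gas phase.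

On to the remaining level, again with the saddle point ahead of the product. Here the step comes with a 30.6 kcal/mol barrier above the reactant at its lowest located minimum, in electronic energy at ωB97X-D/def2-TZVP//B3LYP-D3(BJ)/def2-SVP in the gas phase. For the product side the entry is an 8.8 kcal/mol reaction energy between the reactant and the product, each at its lowest located minimum, in electronic energy at ωB97X-D/def2-TZVP//B3LYP-D3(BJ)/def2-SVP in the gas phase. From B3LYP-D3(BJ)/def2-SVP to ωB97X-D/def2-TZVP//B3LYP-D3(BJ)/def2-SVP the barrier, counted from the reactant at its lowest located minimum, rises by 2.8 kcal/mol; both barriers are in electronic energy in the gas phase.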